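Let us look at what sits on the reacting atoms in `[H]/[N:2]=[CH:1]/C.C=[N:8][C:7](=C)C>>C=[N:8][NH:2][CH:1](C)[C:7](=C)C`. In one partner C1 carries a methyl group and a double bond to N2, and N2 carries a hydrogen. In the other partner C7 carries a methyl group and a methylene end, and N8 is double-bonded to a methylene end of its own. Reading across the arrow, we see that C7-C1 forms, N8-N2 forms, C7-N8 breaks and C1-N2 drops to a single bond. The reacting atoms form a ring of four atoms at the transition state.

What would one expect from these structures alone? The forecaster reasoned that no cyclic six-electron pathway would be open. It reasoned that the electrons would have to reorganise through a four-membered arrangement. It thought that C7-N8 would be strong because it would have partial double-bond character. The forecaster argued that the lone pairs on N8 and N2 would repel each other and give little stabilisation. The methyl group on C1 should be only a weak donor. The forecaster concluded that the barrier would be that of a thermal four-center process. The forecaster expected a path in one stage through a single transition state. It reasoned that N8-N2 would develop while C7-N8 stayed largely intact, and that the cleavage of C7-N8 would come last. It expected the transition state around the middle of the path, since bond making should precede bond breaking.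

Now we follow the reaction along its path from the reactant end. Throughout, energies are given in electronic energy at B3LYP-D3(BJ)/def2-SVP in the gas phase, unless something else is named, and a barrier is counted from the complex of the two partners. The bond orders are of Wiberg's kind, in the IAO basis. Around N8, the calculation finds that 1% into the stretch of the path in which the bonds change, the electronic energy at B3LYP-D3(BJ)/def2-SVP in the gas phase stands at 31.9 kcal/mol above the complex of the two partners; C7-C1 is 2.64 Å long (bond order 0.02), N8-N2 is 2.07 Å long (0.12), C7-N8 is 1.42 Å long (1.05).

Do these bonds change together or one after the other? Along the path N8-N2 changes before C7-C1. For N8-N2 and C7-N8, the blind forecast that N8-N2 would change before C7-N8 along the path holds: along the path C7-N8 lags behind N8-N2.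

Where does the transition state lie? The transition state lies at 44% of the stretch of the path in which the bonds change. The blind forecast that the transition state would be central holds: judged by how far the bond changes have come at the transition state, 49% on average (under 40% early, over 60% late), the transition state is central; the per cent of the stretch says where it lies on the way, which is another measure.

How high is that saddle point? The calculation gives a 77.9 kcal/mol barrier in electronic energy above the complex of the two partners at ωB97M-V/def2-TZVP//B3LYP-D3(BJ)/def2-SVP in the gas phase. Beside it stands a 72.7 kcal/mol barrier in electronic energy above the complex of the two partners at B3LYP-D3(BJ)/def2-SVP in the gas phase. The blind forecast of 40.0 kcal/mol for the barrier in electronic energy above the complex of the two partners at B3LYP-D3(BJ)/def2-SVP in the gas phase was 32.7 kcal/mol too low. On the shape of the path, the blind forecast that the path would run in one stage holds: the path runs in one stage.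

Around C7 we then find that 50% into the stretch of the path in which the bonds change, the electronic energy at B3LYP-D3(BJ)/def2-SVP in the gas phase stands at 71.7 kcal/mol above the complex of the two partners; C7-C1 is 1.87 Å long (bond order 0.59), N8-N2 is 1.46 Å long (0.95), C7-N8 is 1.57 Å long (0.77). The point at 50% of that stretch is not the path's end: its energy stands 71.2 kcal/mol above the minimum at the product end of the path. We close with a reaction energy in electronic energy between the minima at the two ends of the path at B3LYP-D3(BJ)/def2-SVP in the gas phase that comes to 0.5 kcal/mol.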